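In `C/C=[C:7](\C)[O:9][C:1](N)=[CH2:5]>>C/C=[C:7](\C)[CH2:5][C:1](N)=[O:9]` an amino group sits on C1 and a methyl group on C7, and O9 links these two carbons. The steps classed with this one are steps that start from one molecule, taken from a public data set and computed anew; they share one pattern of bonds with it: a carbon-carbon bond forms, a carbon-oxygen bond breaks, a carbon-oxygen single bond becomes a double bond and a carbon-carbon double bond becomes a single bond. The sorting looks at the changing bonds and at which of them share an atom, at nothing beyond in the molecule; the members hold up to 10 non-hydrogen atoms. The starting material is one open-chain molecule with a single oxygen between two alkenyl carbons. C1 bears the amino group, O9 and a double bond to C5, a methylene end with two hydrogens. C7 bears the methyl group, O9 and a double bond to a carbon that carries one hydrogen and a second methyl group. The new bond C7-C5 joins the methylene end to the carbon that bears the methyl group. C7-O9 breaks, and this takes the oxygen off C7 and leaves it on C1 alone. C1-O9 rises to a double bond, and C1-C5 drops to a single bond. At the saddle point the reacting atoms C1, C5, C7 and O9 form a ring of four atoms. The product is an open-chain amide: C1 now bears the amino group and the carbonyl oxygen O9, C5 is a methylene link between C1 and C7, and C7 bears carbon in place of oxygen. On geometries from B3LYP-D3(BJ)/def2-SVP throughout: electronic energies in the gas phase, with barriers from the minimum at the reactant end of the path. +1.3 kcal/mol: by so much this step's barrier moves from B3LYP-D3(BJ)/def2-SVP, 60.2 kcal/mol, to ωB97M-V/def2-TZVP, 61.5 kcal/mol. In its class, 82 steps computed alike, the same change comes to +1.4 kcal/mol in the median and to between -0.2 kcal/mol and +2.8 kcal/mol in eight of ten: this step lies inside that span. The class's median move, +1.4 kcal/mol, is smaller than the allowance, so it is the allowance that counts; for a next step computed alike expect the barrier at ωB97M-V/def2-TZVP within 1.6 kcal/mol of its barrier at B3LYP-D3(BJ)/def2-SVP plus the class's median: the sum lay that near in eight of ten or more of the steps counted. Taken as it is, this step's barrier at B3LYP-D3(BJ)/def2-SVP misses the one at ωB97M-V/def2-TZVP by 1.3 kcal/mol; with the median added it reads 61.6 kcal/mol and misses by 0.1 kcal/mol: within the allowance. The 82 steps counted include this step.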